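`Fc1ccc([C:4]#[N+:8][O-:2])cc1.Br[C:7]#[CH:3]>>Fc1ccc(-[c:4]2[n:8][o:2][cH:3][c:7]2Br)cc1`

`Fc1ccc([C:4]#[N+:8][O-:2])cc1.C1CC1[C:7]#[CH:3]>>Fc1ccc(-[c:4]2[n:8][o:2][cH:3][c:7]2C2CC2)cc1`

The pair shown is made of two reactions of a single class: from left to right as drawn, a 1,3-dipolar cycloaddition of a nitrile oxide to an alkyne each time.

Same in both reactions: the left-hand side holds the nitrile oxide `[O-:2][N+:8]#[C:4]c1ccc(F)cc1` and a terminal alkyne. In the nitrile oxide a fluorophenyl ring sits on C4, C4 is triple-bonded to N8, and N8 carries O2, with a positive formal charge on N8 and a negative one on O2. In the alkyne, C7 is triple-bonded to C3, and C3 bears a hydrogen. The right-hand side is one molecule, built on a five-membered ring that runs C4, N8, O2, C3, C7 and back to C4, with no formal charges.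

New on the right-hand side are two bonds, C4-C7 and O2-C3, and they close the ring. No connection between two atoms is gone in either reaction. C4-N8, a triple bond on the left-hand side, is a ring bond on the right-hand side, and C7-C3 likewise.

The one group that is changed sits on C7: a bromine atom in the bromo member, a cyclopropyl ring joined through one of its carbons in the cyclopropyl member. On the left-hand side it stands on C7 as an end of the alkyne. On the right-hand side it stands on C7 as a ring atom between C4 and C3. Either way it sits directly on an atom whose bonds change, and C3, the neighbour of C7, is the atom that binds O2.

Reaction energies are ranked with their signs, the more negative being the lower, and not ranked at 1.0 kcal/mol or less apart; the level B3LYP-D3(BJ)/def2-SVP and electronic energy are common to the four reaction energies; the four numbers rest on the structures optimised in the gas phase; a reaction energy is, for both members, the difference between the separate, relaxed molecules of the two sides, left-hand side subtracted from right-hand side.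

The bromo member has a reaction energy of -82.7 kcal/mol in the gas phase, the cyclopropyl member one of -79.0 kcal/mol; the difference comes to 3.7 kcal/mol, and the lower value belongs to the bromo member.

The reaction energies in a conductor-like polarizable continuum model of toluene are -81.7 kcal/mol (the bromo member) and -77.9 kcal/mol (the cyclopropyl member), so that the bromo member lies 3.8 kcal/mol lower.

The difference, the cyclopropyl member's reaction energy less the bromo member's, is itself a reaction energy: that of a formal exchange, the cyclopropyl member's reaction run forwards and the bromo member's run backwards.

The shifts from the gas phase to the conductor-like model of toluene are +1.0 kcal/mol (the bromo member) and +1.1 kcal/mol (the cyclopropyl member); the difference was +3.7 kcal/mol and becomes +3.8 kcal/mol: a change of 0.1 kcal/mol.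

In this class, where 101 pairs of 82 reactions are counted, the median sizes are 1.2 kcal/mol for the shift of a reaction energy and 0.2 kcal/mol for the change of a difference; in eight pairs out of ten the change stays at 0.5 kcal/mol or less; 61 pairs can be ranked in the gas phase, and in the conductor-like model of toluene the ranking is unchanged in 58, reversed in none and lost, as too close, in 3; that count includes this pair.

On a further pair from this class, carry the difference in the gas phase over unchanged; eight times out of ten the difference in the conductor-like model of toluene lies within 0.5 kcal/mol of that; the lower member stays the lower in 58 of 61 pairs that can be ranked; for a single reaction energy the median shift is 1.2 kcal/mol, two times the difference's 0.2 kcal/mol or more; the counts compare one setting with the other and give no verdict on the continuum model.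

This pair: a change of 0.1 kcal/mol in the difference, within the 0.5 kcal/mol that covers eight pairs in ten; and the bromo member keeps the lower reaction energy from the gas phase to the conductor-like model of toluene.

How often such an estimate holds was counted on some computed cases of the class; for further cases it may hold less often.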